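The forecaster could see the two structures of this step, the bonds that change, the level and the medium; it could see no number from the calculation. The step as drawn is `O=[C:3]1[CH:6]=[CH:5][C@:8]1(F)c1ccncc1>>O=[C:3]=[CH:6]/[CH:5]=[C:8](\F)c1ccncc1`. As drawn, from left to right, this step is an electrocyclic ring opening of a cyclobutenone to a vinylketene. The reactant `O=[C:3]1[CH:6]=[CH:5][C@:8]1(F)c1ccncc1` holds a four-membered ring of C3, C6, C5 and C8. C3 carries the doubly bonded oxygen, C6 and C5 share the double bond of the ring, and C8 is the quaternary corner, bonded to C3, C5, the fluorine and the pyridine ring. The pyridine ring is attached through the carbon opposite its nitrogen. One bond breaks, C3-C8, and this opens the ring; no new bond forms between separate atoms. The product is `O=[C:3]=[CH:6]/[CH:5]=[C:8](\F)c1ccncc1`, an open chain with the pyridine ring at one end and the oxygen at the other. Reading the two drawings side by side, C3-C6 rises to a double bond, C5-C8 rises to a double bond and C6-C5 drops to a single bond. C3 thus ends as the central carbon of the ketene, bonded to the oxygen and C6. C8 ends as an alkene carbon that still bears the fluorine and the pyridine ring.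

The forecaster reasoned that the loss of the four-membered ring and the gain of a cumulated ketene should ease the barrier. It expected the lone pairs of the fluorine to support partial positive character at C8. It also expected the pyridyl ring to conjugate with the forming diene. The forecaster judged that both effects should lower the barrier somewhat. At the transition state, C3-C8 should be stretched beyond a normal single bond and still be partly intact. The forecaster reasoned that the step should be strongly exothermic, so it concluded that the transition state would be early.

The energy of the step is the place to begin. The level is ωB97M-V/def2-TZVP//B3LYP-D3(BJ)/def2-SVP in the gas phase and the energies are given in electronic energy, unless something else is named; a barrier is counted from the minimum at the reactant end of the path. Surroundings enter through continuum models. Going from the gas phase to the SMD (solvation model based on density) continuum model of toluene at B3LYP-D3(BJ)/def2-SVP, in electronic energy, moves the barrier, counted from the reactant at its lowest located minimum, by 0.9 kcal/mol, which counts as about the same. Going from the gas phase to the SMD (solvation model based on density) continuum model of acetonitrile at B3LYP-D3(BJ)/def2-SVP, in electronic energy, raises the barrier, counted from the reactant at its lowest located minimum, by 1.3 kcal/mol. The barrier itself comes next, across five levels. Keeping the structures of the saddle point and of the minima on both sides as B3LYP-D3(BJ)/def2-SVP gave them, the barrier in electronic energy above the minimum at the reactant end of the path in the gas phase is 27.2 kcal/mol at B3LYP-D3(BJ)/def2-SVP, 27.6 kcal/mol at B3LYP-D3(BJ)/6-31G(d), 31.4 kcal/mol at M06-2X/6-311+G(d,p), 30.1 kcal/mol at PBE0-D3(BJ)/def2-SVP and 32.8 kcal/mol at ωB97M-V/def2-TZVP. The blind forecast of 28.0 kcal/mol for the barrier in electronic energy above the minimum at the reactant end of the path at ωB97M-V/def2-TZVP//B3LYP-D3(BJ)/def2-SVP in the gas phase lies 4.8 kcal/mol under the calculated value. The step as a whole comes with a reaction energy of -7.7 kcal/mol in electronic energy between the minima at the two ends of the path at ωB97M-V/def2-TZVP//B3LYP-D3(BJ)/def2-SVP in the gas phase.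

The geometry of the saddle point is the next question, beginning with the bond that breaks. The optimised structures have C3-C8 measuring 1.59 Å at the reactant end of the path and C3-C8 measuring 2.15 Å at the transition state. The forecast of 2.10 Å for C3-C8 is 0.05 Å shorter than the calculated value and counts as a hit.

The electronic side of the same structure needs one convention: charges are IAO charges and bond orders are Wiberg bond orders in the IAO basis, at B3LYP-D3(BJ)/def2-SVP. The breaking bond carries a bond order of 0.36 for C3-C8 at the transition state, and C3-C8 has covered 61% of the way to its product bond order. The three bonds along the chain of carbons show a bond order of 1.30 for C3-C6, a bond order of 1.23 for C5-C8 and a bond order of 1.48 for C6-C5. Along the path the bonds change in one stage. On the position of the saddle point along that path, the blind forecast that the transition state would be early does not hold: the transition state is late.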